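`C[Si](C)(C)[C:9]1=[C:1](C(F)(F)F)[O:7][C:5](=[O:2])[C:4]1=O`

Start with the ring and take its atoms one at a time. You have a five-membered ring made of C9, C1, O7, C5 and C4. C9 carries the trimethylsilyl group and C1 carries the trifluoromethyl group, and these two carbons share the ring's carbon-carbon double bond. O7 is the only oxygen in the ring, and it links C1 to C5. C5 bears the exocyclic oxygen O2, while C4 bears a carbonyl oxygen of its own and is joined to C9. So the two carbonyl carbons sit side by side in the ring. Here is the step as drawn: `C[Si](C)(C)[C:9]1=[C:1](C(F)(F)F)[O:7][C:5](=[O:2])[C:4]1=O>>C[Si](C)(C)[C:9]([C:1](C(F)(F)F)=[O:7])=[C:4]=O.[C-:5]#[O+:2]`. As drawn, from left to right, this step is a loss of carbon monoxide from a furan-2,3-dione to an alpha-oxoketene.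

Which bonds have to change? Two bonds break, O7-C5 and C5-C4, and that sets C5 free with O2. Nothing new forms between separate atoms. Four bonds change their order instead. C5-O2 rises to a triple bond, O7-C1 rises to a double bond, C4-C9 rises to a double bond, and C9-C1 drops to a single bond. The trimethylsilyl group stays on C9, and the trifluoromethyl group stays on C1.

What would you say from the drawing alone? Listen to how a blind forecaster went about it. The forecaster reasoned that C5-C4 would stretch first because it joins two carbonyl carbons. The forecaster argued that the fragment left at C4 would be stabilised as a ketene. O7-C5 was expected to lag and to snap afterwards. The forecaster pictured one transition state and one continuous descent, so it concluded that the path would have a single stage. It reasoned that the breaking bonds would be stretched at the transition state and that the ketene and carbonyl geometries would still be incomplete. It concluded that the transition state would be central. The forecaster thought that losing a stable small molecule from this ring would be thermally accessible yet not facile.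

Now let us walk the path. What follows is electronic energy at B3LYP-D3(BJ)/def2-SVP in the gas phase wherever nothing else is named, with each barrier counted from the minimum at the reactant end of the path. The bond orders are of Wiberg's kind, in the IAO basis and the charges are IAO charges.

Keep your eye on the two ring bonds at C5. At 25% of the stretch of the path in which the bonds change the electronic energy at B3LYP-D3(BJ)/def2-SVP in the gas phase is 20.7 kcal/mol above the minimum at the reactant end of the path, with O7-C5 at 1.83 Å (bond order 0.47), C5-C4 at 1.78 Å (0.67).

Where is the top of the climb? The transition state comes at 44% of the stretch of the path in which the bonds change. And what do those same two bonds look like up there? At 44% of the stretch of the path in which the bonds change the electronic energy at B3LYP-D3(BJ)/def2-SVP in the gas phase is 25.6 kcal/mol above the minimum at the reactant end of the path, with O7-C5 at 2.04 Å (bond order 0.25), C5-C4 at 2.01 Å (0.41).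

How high is that saddle point? The calculation gives a barrier of 25.6 kcal/mol in electronic energy above the minimum at the reactant end of the path at B3LYP-D3(BJ)/def2-SVP in the gas phase. Right beside it stands a barrier of 25.6 kcal/mol in electronic energy above the minimum at the reactant end of the path at ωB97M-V/def2-TZVP//B3LYP-D3(BJ)/def2-SVP in the gas phase. On the height of the climb, the blind forecast of 32.0 kcal/mol for the barrier in electronic energy above the minimum at the reactant end of the path at B3LYP-D3(BJ)/def2-SVP in the gas phase lies 6.4 kcal/mol over the calculated value.

How many stages does the path have? The blind forecast that the path would run in one stage holds: the path has a single stage. For the place of the saddle point along the path, the forecast that the transition state would be central does not hold: judged by how far the bond changes have come, the transition state is late.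

Do O7-C5 and C5-C4 change together or one after the other? The forecast that C5-C4 would change before O7-C5 along the path does not hold: along the path O7-C5 changes before C5-C4. Two marks on the path place the pair: O7-C5 is half changed at 25% of the stretch of the path in which the bonds change, and C5-C4 is half changed at 42% of that stretch. At the transition state, O7-C5 is further along than C5-C4.

Now go past the saddle point and look at the same two bonds once more, with the carbon monoxide unit on its way out. At 74% of the stretch of the path in which the bonds change the electronic energy at B3LYP-D3(BJ)/def2-SVP in the gas phase is 21.3 kcal/mol above the minimum at the reactant end of the path, with O7-C5 at 2.30 Å (bond order 0.11), C5-C4 at 2.38 Å (0.13). The point at 74% of that stretch is not the path's end: its energy stands 10.9 kcal/mol above the minimum at the product end of the path. The whole step carries a 10.4 kcal/mol reaction energy in electronic energy between the minima at the two ends of the path at B3LYP-D3(BJ)/def2-SVP in the gas phase.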